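What changes between the two sides of this step, and how far is its reaction energy corrected?

Let us start with what sits on the reacting atoms in the drawing: `c1cc([C:4]#[CH:6])co1.C1CO[BH:5]O1>>c1cc(/[CH:4]=[CH:6]/[B:5]2OCCO2)co1`. The step drawn here, read from left to right, is a hydroboration of an alkyne by a free monomeric borane, boron and hydrogen adding to one side over four centres. On the left stand two molecules. The first, `[CH:6]#[C:4]c1ccoc1`, is a furan ring with an ethynyl group on one of its carbons, the ring carbon one atom removed from the ring oxygen. In that group, C4 is the alkyne carbon bonded to the ring, and C6 is the terminal alkyne carbon, which carries a hydrogen of its own. The second molecule, `[BH:5]1OCCO1`, is a five-membered ring of two oxygens, two methylene carbons and one boron. That boron is B5, and it carries H5 as well as its two ring oxygens. On the right stands one molecule, `[CH:6](=[CH:4]\c1ccoc1)/[B:5]1OCCO1`, an alkene. Its new bonds are C6-B5, between the terminal carbon and boron, and C4-H5, on the carbon that bears the furan ring. The bond that is gone is B5-H5. C6-C4 is a triple bond on the left and a double bond on the right. The product is drawn with the furan ring on C4 and the boron ring on C6 on opposite sides of that double bond, and with H5 and B5 on the same side.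

A single level serves throughout, B3LYP-D3(BJ)/def2-SVP in the gas phase, for geometries and harmonic frequencies too; the class is one in which two molecules become one; both reaction energies are taken between the separate, relaxed molecules of the two sides, the reactant side's energy being taken off the product side's; each species counts as an ideal gas at 1 atm, 298.15 K. The correction of this step is +15.3 kcal/mol: its reaction energy is -54.8 kcal/mol in electronic energy and -39.5 kcal/mol in free energy. By itself the entropy term is +11.8 kcal/mol: of two molecules' translation and rotation only one molecule's is left in the product; beside the entropy term stands +3.5 kcal/mol of zero-point energy and thermal enthalpy. Over 22,021 computed steps of every class in which two molecules become one (up to 28 non-hydrogen atoms), the corrections centre on a median of +18.1 kcal/mol, with four in five between +16.1 kcal/mol and +19.7 kcal/mol; for a similar step of a class not counted here: add 18.1 kcal/mol to its electronic reaction energy; margin 2.0 kcal/mol. That count is mostly of cycloadditions, though, and a whole class of any kind can lie outside its margin, often at about 15 kcal/mol. In this class by itself 104 steps are counted: a median correction of +15.4 kcal/mol, with four in five from +13.8 kcal/mol to +16.6 kcal/mol; this step's own correction lies inside that range. For a further step of the class: add 15.4 kcal/mol to its electronic reaction energy to obtain the one in free energy; margin 1.6 kcal/mol, that range's farthest reach from its median; the two margins come from how far the corrections scatter; the error of the level itself is in neither. On this step, by the count of molecules alone, -54.8 kcal/mol plus 18.1 kcal/mol gives -36.7 kcal/mol, 2.8 kcal/mol from the computed -39.5 kcal/mol: outside the count's margin of 2.0 kcal/mol. By the class's rule the estimate is -54.8 kcal/mol plus 15.4 kcal/mol, or -39.4 kcal/mol: a gap of 0.1 kcal/mol to the computed -39.5 kcal/mol, inside that rule's margin of 1.6 kcal/mol; on this step the class's rule is the closer of the two.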